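Start at the dimethylpiperidine end of `C[C@@H]1CCC[C@@H](C)N1CC#CCn1n[c:8](-[c:3]2ccccc2)[n:4](-[c:7]2[cH:5]ccc3cccc[c:6]32)[c:2]1=O`, case A, where both methyl groups flank the ring nitrogen. That nitrogen carries a methylene, which leads along an alkyne and a second methylene to a ring nitrogen of a triazolone. N4 of the triazolone sits between C2 and C8 and is joined to a naphthalene, and this bond, N4-C7, is the moving part. Both geometries and energies were obtained with OrbMol v2 (a neural network potential). Next to the axis of case A, C2 bears a carbonyl oxygen, C8 bears an aryl ring, C5 bears a hydrogen and C6 belongs to a fused ring. Going through the plane brings C8 of case A past C5 and C2 past C6. At the outset the twist of one ring against the other of case A is about 70°, at the top 3°, at the finish about 65°. At the top, where C8 of case A meets C5, C3···H5 is down to 2.15 Å. C8-C3 of case A turns as well on the way.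

From the pyrrolidine at the far end of `Nc1sc2cc[cH:16][c:11](-[c:9]3[c:10](-c4nnn[nH]4)c(S(N)(=O)=O)c(S(=O)(=O)NC[C@H]4CCNC4)c[cH:15]3)[c:13]2[n:14]1`, case B, a methylene and a sulfonamide nitrogen lead to a benzene ring. That ring also holds a primary sulfonamide and a tetrazole, the latter on C10, and its C9 is joined through C11-C9 to the benzene half of an aminobenzothiazole, whose thiazole nitrogen is N14. Around C11-C9 of case B, C13 belongs to a fused ring, C16 bears a hydrogen, C10 bears an aryl ring and C15 bears a hydrogen. At the top C13 of case B faces C15 and C16 faces C10. At the top the angle between the two ring planes of case B comes to 2°; it is about 70° at the outset and about 60° at the finish. Where C13 of case B passes C15, the nearest approach is N14···H15 at 1.95 Å.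

`OCCCc1n[c:19](-[c:20]2ccc(F)c[cH:22]2)[c:18](-[c:25]2[c:17]3cc[nH]c3nc[cH:23]2)[nH:21]1`, case C, begins at a hydroxypropyl chain, which ends on the carbon between the ring nitrogens of an imidazole. C19 of that imidazole holds a fluorophenyl group through C19-C20, and its neighbour C18 is joined through C18-C25 to the pyridine ring of a pyrrolopyridine, the moving part. Of the four atoms beside the axis of case C, C19 bears an aryl ring, N21 bears a hydrogen, C17 belongs to a fused ring and C23 bears a hydrogen. In the flat form of case C C19 lines up with C23, and N21 with C17. At the outset the twist of one ring against the other of case C is about 40°, at the top 4°, at the finish about 40°. Where C19 of case C passes C23, the nearest approach is C22···H23 at 2.49 Å. C19-C20 of case C turns as well on the way.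

Each shows a biaryl-type turn through the plane. How, then, do the barriers of these joints rank? The measure is gas-phase electronic energy, from the first minimum. The naphthalene on its triazolone takes a climb of 24.4 kcal/mol to the saddle point for case A. The aminobenzothiazole on its benzene ring gives a 12.9 kcal/mol barrier for case B. The pyrrolopyridine on its imidazole gives a barrier of 4.4 kcal/mol for case C. Each barrier comes from one starting conformer only. The end of case A lies 1.3 kcal/mol above the start. The end minus the start of case B comes to 0.4 kcal/mol, and the two count as level. One transition state was located for each molecule, and more may exist. The end of case C lies at 0.0 kcal/mol against the start, which counts as level. From the lowest barrier to the highest the order is case C, case B, case A. Case A carries an alkyne tether, case B a pair of sulfonyl groups and a tetrazole, and case C a hydroxypropyl chain. The molecules differ in more than the groups next to the axis. The ring pairs on the axes run from triazolone with naphthalene through benzene with benzothiazole to imidazole with pyrrolopyridine. The potential imitates ωB97M-V in def2-TZVPD.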